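`COC(=O)O[C:9](=[CH2:6])[CH-:5][N+:7]#[C:8]C`

C9 carries the oxygen of a methyl carbonate group and is doubly bonded to C6, a methylene end. Its other neighbour is C5, the carbon with the formal negative charge. C5 is joined to N7, which bears the formal positive charge and is triply bonded to C8, and C8 carries a methyl group. The reaction as drawn is `COC(=O)O[C:9](=[CH2:6])[CH-:5][N+:7]#[C:8]C>>COC(=O)O[C:9]1=[CH:5][N:7]=[C:8](C)[CH2:6]1`. Read from the two structures, C8-C6 forms, C5-C9 rises to a double bond and C9-C6 drops to a single bond. In the product, C8-N7 is drawn as a double bond. The product holds a five-membered ring. The step drawn here, read from left to right, is a 1,5-electrocyclisation of a C-vinyl nitrile ylide.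

How high is the barrier of this step? Which kind of energy does that number belong to, and where does its count begin? Energies are given in electronic energy at ωB97M-V/def2-TZVP//B3LYP-D3(BJ)/def2-SVP in the gas phase, unless something else is named, and a barrier is counted from the reactant at its lowest located minimum. On this footing the calculation finds a barrier in electronic energy above the reactant at its lowest located minimum at ωB97M-V/def2-TZVP//B3LYP-D3(BJ)/def2-SVP in the gas phase that comes to 11.9 kcal/mol.

The same saddle point can be quoted in other kinds of energy. With zero-point energy included, the step has a barrier in electronic energy with zero-point energy above the reactant at its lowest located minimum at ωB97M-V/def2-TZVP//B3LYP-D3(BJ)/def2-SVP in the gas phase that comes to 11.5 kcal/mol. The enthalpy count yields a barrier in enthalpy above the reactant at its lowest located minimum at ωB97M-V/def2-TZVP//B3LYP-D3(BJ)/def2-SVP in the gas phase that comes to 10.9 kcal/mol. For the harmonic free energy, the step has a barrier in free energy (harmonic, 1 atm) above the reactant at its lowest located minimum at ωB97M-V/def2-TZVP//B3LYP-D3(BJ)/def2-SVP in the gas phase that comes to 12.5 kcal/mol. The treatment of low modes after Grimme places each vibration's entropy between that of a harmonic oscillator and that of a free rotor, the softer the vibration, the closer to the rotor, while zero-point energy and enthalpy stay harmonic. Under this treatment the step has a barrier in free energy (low modes after Grimme, 1 atm) above the reactant at its lowest located minimum at ωB97M-V/def2-TZVP//B3LYP-D3(BJ)/def2-SVP in the gas phase that comes to 12.2 kcal/mol. The standard state is the remaining setting. Changing it gives the harmonic count a barrier in free energy (harmonic, 1 M) above the reactant at its lowest located minimum at ωB97M-V/def2-TZVP//B3LYP-D3(BJ)/def2-SVP in the gas phase that comes to 12.5 kcal/mol. For the treatment of low modes, the same change gives a barrier in free energy (low modes after Grimme, 1 M) above the reactant at its lowest located minimum at ωB97M-V/def2-TZVP//B3LYP-D3(BJ)/def2-SVP in the gas phase that comes to 12.2 kcal/mol.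

From where is the count made? The numbers so far share their zero, the reactant at its lowest located minimum. The minimum at the reactant end of the path is a starting point of its own, and counted from it the step has a barrier in electronic energy above the minimum at the reactant end of the path at ωB97M-V/def2-TZVP//B3LYP-D3(BJ)/def2-SVP in the gas phase that comes to 10.0 kcal/mol.

The step has a reaction energy in electronic energy between the minima at the two ends of the path at B3LYP-D3(BJ)/def2-SVP in the gas phase that comes to -40.9 kcal/mol. It also has a reaction energy in electronic energy between the minima at the two ends of the path at ωB97M-V/def2-TZVP//B3LYP-D3(BJ)/def2-SVP in the gas phase that comes to -49.5 kcal/mol.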